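Hydrogen alone sits on the two carbon ends of the three-atom chain, while a methyl group and a furan ring sit on the two carbons of the triple bond in the partner: `[CH:5]#[N+:4][CH2-:3].C[C:7]#[C:9]c1ccoc1>>C[C:7]1=[C:9](c2ccoc2)[CH:5]=[N:4][CH2:3]1`. As drawn, from left to right, this step is a 1,3-dipolar cycloaddition of a nitrile ylide to an alkyne. The ylide `[CH:5]#[N+:4][CH2-:3]` is the chain C5, N4, C3, with a triple bond from C5 to N4, a formal positive charge on N4 and a formal negative charge on C3. C5 bears one hydrogen and C3 bears two. The alkyne `C[C:7]#[C:9]c1ccoc1` has its triple bond between C7 and C9. C7 bears the methyl group, and C9 bears the furan ring, attached through a ring carbon that is not bonded to the ring oxygen. The product `C[C:7]1=[C:9](c2ccoc2)[CH:5]=[N:4][CH2:3]1` is a neutral molecule built on a five-membered ring with one nitrogen atom. Two bonds are new on the product side: C5-C9 forms between the hydrogen-bearing end of the ylide and the furan-bearing carbon, and C3-C7 forms between the methylene end and the methyl-bearing carbon. As drawn, no bond breaks. C9-C7 is a double bond in the product, and the carbon-nitrogen triple bond of the ylide is a double bond there as well. Both levels are run on one set of geometries, from B3LYP-D3(BJ)/def2-SVP; the energies are electronic, in the gas phase; a reaction energy is the difference between the separate, relaxed molecules of the two sides. For this step the calculation gives a reaction energy of -82.5 kcal/mol at B3LYP/def2-SVP and of -89.8 kcal/mol at B3LYP-D3(BJ)/def2-SVP: the reaction energy shifts by -7.3 kcal/mol. Among the 296 steps counted for this class, the median shift is -7.3 kcal/mol and eight of ten fall between -9.4 kcal/mol and -5.8 kcal/mol; this step, one of those counted, lies inside that span. On a further step of the class, take 7.3 kcal/mol off its reaction energy at B3LYP/def2-SVP to estimate the one at B3LYP-D3(BJ)/def2-SVP, allowing 2.1 kcal/mol, that span's farthest reach from its median; such a margin covers the move from one level to the other and says nothing of the error left at the second. On this step -82.5 kcal/mol less 7.3 kcal/mol gives -89.8 kcal/mol, which is the value computed at B3LYP-D3(BJ)/def2-SVP to the tenth.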